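`COC(=O)[C:4]1=[C:3](C(F)(F)F)[CH2:1][S:2](=O)(=O)[CH2:8]1>>COC(=O)[C:4]([C:3](C(F)(F)F)=[CH2:1])=[CH2:8].O=[S:2]=O`

`CC(C)[C:4]1=[C:3](C(F)(F)F)[CH2:1][S:2](=O)(=O)[CH2:8]1>>CC(C)[C:4]([C:3](C(F)(F)F)=[CH2:1])=[CH2:8].O=[S:2]=O`

The two reactions drawn here belong to one class: read from left to right, each is a cheletropic loss of sulfur dioxide from a 3-sulfolene to a diene.

The methoxycarbonyl member and the isopropyl member share one ring: five atoms, four carbons and one sulfur, with two oxygens on the sulfur and a carbon-carbon double bond across from it. Going around the ring, S2 is bonded to the two methylene carbons C1 and C8, C1 is bonded to C3, C8 is bonded to C4, and C3 is double-bonded to C4. C3 carries a trifluoromethyl group in both molecules.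

The bond changes are shared too. Two bonds break, C1-S2 and C8-S2, and no new bond joins atoms that were apart. C1-C3 rises to a double bond, C4-C8 rises to a double bond, and C3-C4 drops to a single bond.

The one group that differs sits on C4. In the methoxycarbonyl member it is an ester group, joined to C4 through its carbonyl carbon; in the isopropyl member it is a branched three-carbon group, joined to C4 through its central carbon. C4 has no bond to sulfur: it stands next to C8, one of the two carbons whose bond to S2 breaks.

Each reaction gives two products. One is sulfur dioxide, made of S2 and its two oxygens. The other is an open-chain diene with C1, C3, C4 and C8 in a row, methylene ends at C1 and C8, the trifluoromethyl group on C3 and the varied group on C4.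

Which barrier is the lower is said only for gaps over 1.0 kcal/mol; both levels are asked on one set of geometries, optimised at B3LYP-D3(BJ)/def2-SVP; the two barriers have one kind of zero: the reactant at its lowest located minimum; the numbers compared are electronic energies in the gas phase.

At B3LYP-D3(BJ)/def2-SVP, the methoxycarbonyl member has a barrier of 19.7 kcal/mol and the isopropyl member one of 20.7 kcal/mol; with 1.0 kcal/mol between the two, the barriers are too close to call.

At ωB97M-V/def2-TZVP the barrier is 33.2 kcal/mol for the methoxycarbonyl member and 35.4 kcal/mol for the isopropyl member, a gap of 2.2 kcal/mol with the methoxycarbonyl member as the lower.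

From B3LYP-D3(BJ)/def2-SVP to ωB97M-V/def2-TZVP the methoxycarbonyl member's barrier moves by +13.5 kcal/mol and the isopropyl member's by +14.7 kcal/mol; the isopropyl member's barrier less the methoxycarbonyl member's makes a gap of +1.0 kcal/mol before the change and of +2.2 kcal/mol after, a move of 1.2 kcal/mol.

Among 397 counted pairs that 293 reactions of the class form, barriers move by 13.9 kcal/mol in the median, gaps by 0.6 kcal/mol, each taken without its sign; in eight of ten pairs the gap moves by 1.1 kcal/mol at most; 225 of the pairs have a gap that is called at B3LYP-D3(BJ)/def2-SVP: at ωB97M-V/def2-TZVP the order is kept in 188 of these, turned round in none and too close to call in 37; this pair is one of those counted.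

With a further pair of the class in view, take the gap at B3LYP-D3(BJ)/def2-SVP as the estimate of the gap at ωB97M-V/def2-TZVP, usually to within 1.1 kcal/mol; the barriers themselves move at least twice as far: 13.9 kcal/mol in the median against 0.6 kcal/mol; the 1.1 kcal/mol comes from the spread of the gaps' moves and holds nothing of the error of either level.

Worked on this pair: a move of 1.2 kcal/mol, beyond the 1.1 kcal/mol that eight of ten keep; the order of the two is too close to call at B3LYP-D3(BJ)/def2-SVP and called at ωB97M-V/def2-TZVP, with the methoxycarbonyl member the lower.

How often such an estimate holds was counted on some computed cases of the class; for further cases it may hold less often.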